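Question: for the addition of `[CH2:5]=[CH:3]/[CH:6]=[CH:2]/F` to `O=C1C=CC(=O)[C:9](F)=[CH:4]1`, how does the computed barrier depend on the level at which the energy is evaluated?

Answer. Two bonds have to be made: C5-C4 forms and C2-C9 forms. No bond breaks outright. Inside the diene `F/[CH:2]=[CH:6]/[CH:3]=[CH2:5]`, C5-C3 drops to a single bond, C6-C2 drops to a single bond, and C3-C6 rises to a double bond. In the quinone `O=C1C=CC(=O)[CH:4]=[C:9]1F`, C4-C9 drops to a single bond. C2 bears a fluorine and C9 bears a fluorine, so in the product `O=C1C=CC(=O)[C@@H:4]2[CH2:5][CH:3]=[CH:6][C@H:2](F)[C@:9]12F` the two fluorinated carbons are neighbours, joined by the new bond C2-C9. At the saddle point the reacting atoms C2, C6, C3, C5, C4 and C9 form a ring of six atoms, and the approach is endo.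

The saddle point and the minima on both sides were optimised at B3LYP-D3(BJ)/def2-SVP; every other level is a single point on those geometries. For the energies, the level is B3LYP-D3(BJ)/def2-SVP in the gas phase and the energies are given in electronic energy, unless something else is named; a barrier is counted from the separated molecules.

What does going from this level to each of the others do to the barrier? How high is the barrier at each of them, and what is the reaction energy?

The shifts come before the absolute values, beginning with the levels that keep the name of the geometry's own method and change the basis set. Set against B3LYP-D3(BJ)/def2-SVP, B3LYP-D3(BJ)/6-31G(d)//B3LYP-D3(BJ)/def2-SVP moves the barrier, counted from the separated molecules, by 0.5 kcal/mol, which counts as about the same, both in electronic energy in the gas phase. With the triple-zeta set, set against B3LYP-D3(BJ)/def2-SVP, B3LYP-D3(BJ)/def2-TZVP//B3LYP-D3(BJ)/def2-SVP raises the barrier, counted from the separated molecules, by 4.5 kcal/mol, both in electronic energy in the gas phase. Next come the three levels with other names. Set against B3LYP-D3(BJ)/def2-SVP, PBE0-D3(BJ)/def2-TZVP//B3LYP-D3(BJ)/def2-SVP raises the barrier, counted from the separated molecules, by 1.3 kcal/mol, both in electronic energy in the gas phase. Set against B3LYP-D3(BJ)/def2-SVP, M06-2X/def2-TZVP//B3LYP-D3(BJ)/def2-SVP raises the barrier, counted from the separated molecules, by 6.2 kcal/mol, both in electronic energy in the gas phase. Set against B3LYP-D3(BJ)/def2-SVP, ωB97X-D/6-311+G(d,p)//B3LYP-D3(BJ)/def2-SVP raises the barrier, counted from the separated molecules, by 6.3 kcal/mol, both in electronic energy in the gas phase.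

Now the barriers themselves: the barrier in electronic energy above the separated molecules in the gas phase, always with the saddle point and the minima on both sides as optimised at B3LYP-D3(BJ)/def2-SVP, comes to 9.0 kcal/mol at B3LYP-D3(BJ)/def2-SVP, 8.5 kcal/mol at B3LYP-D3(BJ)/6-31G(d), 13.5 kcal/mol at B3LYP-D3(BJ)/def2-TZVP, 15.2 kcal/mol at M06-2X/def2-TZVP, 10.3 kcal/mol at PBE0-D3(BJ)/def2-TZVP and 15.3 kcal/mol at ωB97X-D/6-311+G(d,p).

The reaction energies take the same order of levels. The geometry's own level yields a -42.9 kcal/mol reaction energy in electronic energy between the separate, relaxed molecules of the two sides at B3LYP-D3(BJ)/def2-SVP in the gas phase. The calculation then gives a -42.2 kcal/mol reaction energy in electronic energy between the separate, relaxed molecules of the two sides at B3LYP-D3(BJ)/6-31G(d)//B3LYP-D3(BJ)/def2-SVP in the gas phase. After it stands a -33.7 kcal/mol reaction energy in electronic energy between the separate, relaxed molecules of the two sides at B3LYP-D3(BJ)/def2-TZVP//B3LYP-D3(BJ)/def2-SVP in the gas phase. The next single point returns a -43.6 kcal/mol reaction energy in electronic energy between the separate, relaxed molecules of the two sides at PBE0-D3(BJ)/def2-TZVP//B3LYP-D3(BJ)/def2-SVP in the gas phase. Then comes a -41.8 kcal/mol reaction energy in electronic energy between the separate, relaxed molecules of the two sides at M06-2X/def2-TZVP//B3LYP-D3(BJ)/def2-SVP in the gas phase. The remaining value is a -45.1 kcal/mol reaction energy in electronic energy between the separate, relaxed molecules of the two sides at ωB97X-D/6-311+G(d,p)//B3LYP-D3(BJ)/def2-SVP in the gas phase.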